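The question is how high the barrier of this step is, and which numbers can rightly be quoted for it. The reaction as drawn is `CO/[CH:1]=[CH:9]/[CH:6]=[CH2:7].c1cncc(C[CH:8]=[O:2])c1>>CO[C@H:1]1[CH:9]=[CH:6][CH2:7][O:2][C@@H:8]1Cc1cccnc1`. A methoxy group sits on C1, at one end of the chain C1, C9, C6, C7, and the other end of that chain, C7, is a methylene end. In the other molecule C8 is the aldehyde carbon, doubly bonded to O2, and it carries a methylene group that leads to a pyridine ring.

The step drawn here, read from left to right, is a hetero-Diels-Alder reaction of a diene with a heterodienophile.

Two bonds form, C1-C8 and C7-O2, and they close a ring of six atoms: C1, C9, C6, C7, O2 and C8. In the product C9-C6 rises to a double bond, C1-C9 drops to a single bond, C6-C7 drops to a single bond and C8-O2 drops to a single bond. At the transition state the reacting atoms form a ring of six atoms, and its shape is exo.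

Four things stay open. How high does the saddle point lie? From which starting point is that height counted? What do other levels give on the same geometries? Where does the step lead?

One convention comes before any number: unless something else is named, barriers are counted from the separated molecules and given in electronic energy, in the gas phase, at ωB97M-V/def2-TZVP//B3LYP-D3(BJ)/def2-SVP. For the step drawn, the calculation finds a barrier of 27.6 kcal/mol at ωB97M-V/def2-TZVP//B3LYP-D3(BJ)/def2-SVP in the gas phase, in electronic energy, above the separated molecules. The path itself begins at a minimum of its own, the complex of the two partners, and that minimum is a second starting point. The same saddle point then carries a barrier of 30.3 kcal/mol at ωB97M-V/def2-TZVP//B3LYP-D3(BJ)/def2-SVP in the gas phase, in electronic energy, above the complex of the two partners.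

How far apart do the two starting points lie? Counted from the complex of the two partners the barrier in electronic energy at B3LYP-D3(BJ)/def2-SVP in the gas phase is 4.4 kcal/mol higher than counted from the separated molecules. One caution: in a basis of this size each partner borrows the other's basis functions once the two are close, which lowers the complex and the transition state by a few kcal/mol against the separated molecules (basis-set superposition).

What do the other levels give on these geometries? On the geometries optimised at B3LYP-D3(BJ)/def2-SVP, the saddle point's and those of the minima on both sides, the barrier in electronic energy above the separated molecules in the gas phase comes to 21.4 kcal/mol at B3LYP-D3(BJ)/def2-SVP, 30.8 kcal/mol at B3LYP/6-31G(d), 20.4 kcal/mol at B3LYP-D3(BJ)/6-31G(d), 26.2 kcal/mol at B3LYP-D3(BJ)/def2-TZVP and 27.6 kcal/mol at ωB97M-V/def2-TZVP. Each shift is now taken against the level of the geometries. Going from B3LYP-D3(BJ)/def2-SVP to B3LYP/6-31G(d)//B3LYP-D3(BJ)/def2-SVP, in electronic energy in the gas phase, raises the barrier, counted from the separated molecules, by 9.4 kcal/mol. Next, going from B3LYP-D3(BJ)/def2-SVP to B3LYP-D3(BJ)/6-31G(d)//B3LYP-D3(BJ)/def2-SVP, in electronic energy in the gas phase, moves the barrier, counted from the separated molecules, by 1.0 kcal/mol: the two values count as about the same. Last, going from B3LYP-D3(BJ)/def2-SVP to B3LYP-D3(BJ)/def2-TZVP//B3LYP-D3(BJ)/def2-SVP, in electronic energy in the gas phase, raises the barrier, counted from the separated molecules, by 4.8 kcal/mol.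

Where does the step lead? The step has a -16.8 kcal/mol reaction energy at B3LYP-D3(BJ)/def2-SVP in the gas phase, in electronic energy, between the minima at the two ends of the path. The path has a -20.3 kcal/mol reaction energy at ωB97M-V/def2-TZVP//B3LYP-D3(BJ)/def2-SVP in the gas phase, in electronic energy, between the minima at the two ends of the path.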